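`CC(=O)/[CH:9]=[N+:2](/C)[O-:6].C1CC1[CH:7]=[CH2:3]`

The ring of reacting atoms at the transition state has five members, C9, N2, O6, C7 and C3, and the step as drawn is `CC(=O)/[CH:9]=[N+:2](/C)[O-:6].C1CC1[CH:7]=[CH2:3]>>CC(=O)[C@H:9]1[N:2](C)[O:6][C@H:7](C2CC2)[CH2:3]1`.

As drawn, from left to right, this step is a 1,3-dipolar cycloaddition of a nitrone to an alkene.

Which bonds change in the drawing? Two bonds form, C9-C3 and O6-C7. In the same step C9-N2 drops to a single bond, and C3-C7 drops to a single bond. The cyclopropyl group stays on C7 and the carbonyl group stays on C9. The saddle point is endo, with the carbonyl group s-trans to the reacting C9-N2 double bond, and it was optimised at B3LYP-D3(BJ)/def2-SVP, as were the minima on both sides.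

How high is the barrier at the level of these geometries, and what is the energy of the whole step? Throughout, the level is B3LYP-D3(BJ)/def2-SVP in the gas phase, the energies are given in electronic energy and a barrier is counted from the separated molecules, unless something else is named. The calculation finds a 9.4 kcal/mol barrier at B3LYP-D3(BJ)/def2-SVP in the gas phase, in electronic energy, above the separated molecules. Beside it stands a -27.9 kcal/mol reaction energy at B3LYP-D3(BJ)/def2-SVP in the gas phase, in electronic energy, between the separate, relaxed molecules of the two sides.

Every other level here is a single point on these structures. What comes out at B3LYP/def2-SVP, with the same basis set? The step shows an 18.4 kcal/mol barrier at B3LYP/def2-SVP//B3LYP-D3(BJ)/def2-SVP in the gas phase, in electronic energy, above the separated molecules. With it comes a -20.5 kcal/mol reaction energy at B3LYP/def2-SVP//B3LYP-D3(BJ)/def2-SVP in the gas phase, in electronic energy, between the separate, relaxed molecules of the two sides. In electronic energy in the gas phase, the change from B3LYP-D3(BJ)/def2-SVP to B3LYP/def2-SVP//B3LYP-D3(BJ)/def2-SVP raises the barrier, counted from the separated molecules, by 9.0 kcal/mol.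

What does a change of basis set give, at B3LYP-D3(BJ)/6-31G(d)? Here the step shows a 9.0 kcal/mol barrier at B3LYP-D3(BJ)/6-31G(d)//B3LYP-D3(BJ)/def2-SVP in the gas phase, in electronic energy, above the separated molecules. Next to this comes a -29.3 kcal/mol reaction energy at B3LYP-D3(BJ)/6-31G(d)//B3LYP-D3(BJ)/def2-SVP in the gas phase, in electronic energy, between the separate, relaxed molecules of the two sides. In electronic energy in the gas phase, the change from B3LYP-D3(BJ)/def2-SVP to B3LYP-D3(BJ)/6-31G(d)//B3LYP-D3(BJ)/def2-SVP moves the barrier, counted from the separated molecules, by 0.4 kcal/mol: the two values count as about the same.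

And with another functional on the first basis set, PBE0-D3(BJ)/def2-SVP? The calculation has an 8.1 kcal/mol barrier at PBE0-D3(BJ)/def2-SVP//B3LYP-D3(BJ)/def2-SVP in the gas phase, in electronic energy, above the separated molecules. Beside it stands a -35.6 kcal/mol reaction energy at PBE0-D3(BJ)/def2-SVP//B3LYP-D3(BJ)/def2-SVP in the gas phase, in electronic energy, between the separate, relaxed molecules of the two sides. In electronic energy in the gas phase, the change from B3LYP-D3(BJ)/def2-SVP to PBE0-D3(BJ)/def2-SVP//B3LYP-D3(BJ)/def2-SVP lowers the barrier, counted from the separated molecules, by 1.3 kcal/mol.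

What does ωB97M-V/def2-TZVP give for this saddle point? The computed value is a 13.5 kcal/mol barrier at ωB97M-V/def2-TZVP//B3LYP-D3(BJ)/def2-SVP in the gas phase, in electronic energy, above the separated molecules. With it comes a -34.1 kcal/mol reaction energy at ωB97M-V/def2-TZVP//B3LYP-D3(BJ)/def2-SVP in the gas phase, in electronic energy, between the separate, relaxed molecules of the two sides. In electronic energy in the gas phase, the change from B3LYP-D3(BJ)/def2-SVP to ωB97M-V/def2-TZVP//B3LYP-D3(BJ)/def2-SVP raises the barrier, counted from the separated molecules, by 4.1 kcal/mol.

One level remains, ωB97X-D/6-311+G(d,p): what does it give? The step shows a 13.6 kcal/mol barrier at ωB97X-D/6-311+G(d,p)//B3LYP-D3(BJ)/def2-SVP in the gas phase, in electronic energy, above the separated molecules. Next to this comes a -31.7 kcal/mol reaction energy at ωB97X-D/6-311+G(d,p)//B3LYP-D3(BJ)/def2-SVP in the gas phase, in electronic energy, between the separate, relaxed molecules of the two sides. In electronic energy in the gas phase, the change from B3LYP-D3(BJ)/def2-SVP to ωB97X-D/6-311+G(d,p)//B3LYP-D3(BJ)/def2-SVP raises the barrier, counted from the separated molecules, by 4.2 kcal/mol.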